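I start with the drawing: `CC(C)(C)[N+:8](=[CH2:6])[O-:2].COC(=O)[CH:4]=[CH2:7]>>COC(=O)[C@@H:4]1[CH2:6][N:8](C(C)(C)C)[O:2][CH2:7]1`. On the left, N8 carries a tert-butyl group and is bonded to both O2 and the methylene end C6. The other molecule carries a methoxycarbonyl group on C4, and its neighbour C7 is a plain methylene end. Partner A is `[CH2:6]=[N+:8]([O-:2])C(C)(C)C`, which bears O2, C6 and N8, and partner B is `[CH2:7]=[CH:4]C(=O)OC`, which bears C4 and C7. The step drawn here, read from left to right, is a 1,3-dipolar cycloaddition of a nitrone to an alkene.

Reading the two sides against each other, C6 ends up on the carbon with the ester group, and O2 ends up on the plain methylene carbon. Two bonds form, C6-C4 and O2-C7, and the product has a ring of five atoms: O2, N8, C6, C4 and C7. C6-N8 drops to a single bond, and C4-C7 drops to a single bond. The tert-butyl group stays on N8 and the ester group stays on C4, which is now a stereocentre.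

That leaves plain questions for a chemist planning this step. How stretched are the new bonds at the transition state? How far has each come? Which partner gives up electrons? What does it cost to bend each partner into shape? How high is the climb, and where does the step end?

The transition state in the calculation is endo, with the ester carbonyl group s-cis to the C4-C7 double bond, and its reacting atoms form a ring of five atoms, with lengths of 2.20 Å for C6-C4 and 1.90 Å for O2-C7 at the transition state. Charges are IAO charges and bond orders are Wiberg bond orders in the IAO basis, at B3LYP-D3(BJ)/def2-SVP. On that scale, C6-C4 has made 37% of its change in bond order at the transition state, and O2-C7 has made 50% of its change in bond order. For the bonds already present, the optimised structure has a C6-N8 bond order of 1.41, a C4-C7 bond order of 1.37 and an N8-O2 bond order of 1.17. On average the two forming bonds stand at 44% of their change in bond order, and the transition state is central. Along the path the bonds change in one stage.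

Now the electrons. Partner A has given up 0.08 e of charge at the transition state, and partner B has taken up 0.08 e of charge at the transition state. On the orbital side, the gap from the HOMO of partner A to the LUMO of partner B at B3LYP-D3(BJ)/def2-SVP, 4.6 eV, is smaller than the gap from the HOMO of partner B to the LUMO of partner A at B3LYP-D3(BJ)/def2-SVP, 7.0 eV.

Next comes the cost of reshaping, and with it the first energies. The level is ωB97M-V/def2-TZVP//B3LYP-D3(BJ)/def2-SVP in the gas phase, the energies are given in free energy (harmonic, 1 atm) and a barrier is counted from the separated molecules, unless something else is named. For the bending of the two molecules, the electronic distortion energy of partner B at B3LYP-D3(BJ)/def2-SVP in the gas phase, 11.3 kcal/mol, is smaller than that of partner A, 14.0 kcal/mol. Bent into shape, the two partners meet with an electronic interaction energy of -24.2 kcal/mol between the two distorted partners at the transition state at B3LYP-D3(BJ)/def2-SVP in the gas phase.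

As for the climb itself, the calculation gives a 22.1 kcal/mol barrier at ωB97M-V/def2-TZVP//B3LYP-D3(BJ)/def2-SVP in the gas phase, in free energy (harmonic, 1 atm), above the separated molecules. The step ends with a reaction energy of -15.9 kcal/mol at ωB97M-V/def2-TZVP//B3LYP-D3(BJ)/def2-SVP in the gas phase, in free energy (harmonic, 1 atm), between the separate, relaxed molecules of the two sides.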